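Two methyl groups, an oxygen and a carbon chain sit on the nitrogen of this reactant, and a trifluoromethyl group sits one carbon along that chain: `C[N+:7](C)([O-:9])[CH2:4][CH2:6]C(F)(F)F>>C[N:7](C)[OH:9].FC(F)(F)[CH:6]=[CH2:4]`. The step drawn here, read from left to right, is a Cope elimination.

What is the starting molecule? It is an amine oxide, a neutral molecule with two formal charges. N7 is formally positive and has four bonds: to the two methyl carbons, to O9 and to the methylene carbon C4. O9 is formally negative and is bonded to N7 alone.

What stands along the carbon chain? C4 bears two hydrogens and is bonded to C6. C6 bears the trifluoromethyl group, the named hydrogen H6 and one further hydrogen. O9 and H6 stand at the two ends of the path O9, N7, C4, C6, H6, inside one molecule.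

Which bonds change? Two bonds break and one forms, and a fourth bond changes its order. H6-C6 breaks. C4-N7 breaks. H6-O9 forms. C6-C4 rises to a double bond. The two methyl groups on N7 and the trifluoromethyl group on C6 appear unchanged on both sides of the drawing.

What comes out? One molecule becomes two. In the alkene, the new double bond joins C6, which now bears one hydrogen beside its trifluoromethyl group, to the methylene end C4. In the hydroxylamine, O9 and H6 form a new hydroxyl group on N7, and N7 is a neutral amine nitrogen with three bonds. Neither product bears a formal charge.

Both barriers count from the reactant at its lowest located minimum, at B3LYP-D3(BJ)/def2-SVP in the gas phase, with geometries and harmonic frequencies of that level; in this class one molecule passes through the saddle point. Added here is the change in zero-point energy, the energy that a molecule's vibrations keep even at absolute zero. The barrier goes from 14.6 kcal/mol in electronic energy to 10.7 kcal/mol with zero-point energy: by -3.9 kcal/mol. 63 reactions of the class are counted: their median correction is -4.3 kcal/mol, and four of five run from -4.8 kcal/mol to -3.5 kcal/mol. For a further reaction of the class: its electronic barrier less 4.3 kcal/mol, margin 0.8 kcal/mol: enough in at least four of five counted reactions. 14.6 kcal/mol less 4.3 kcal/mol leaves 10.3 kcal/mol; computed: 10.7 kcal/mol; the gap, 0.4 kcal/mol, lies inside the margin.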